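The reactant `Nc1[cH:9][cH:3][c:1](O)[nH:6]1` is a five-membered ring holding one nitrogen, N6, which bears a hydrogen. The ring carbon on one side of N6 carries an amino group; the carbon on the other side, C1, carries a hydroxyl group. Between these two substituted carbons lie C9 and C3, each with one hydrogen. C9 is joined to the amino-bearing carbon, C3 is joined to C1.

What has to happen is read from the labelled reaction `Nc1[cH:9][cH:3][c:1](O)[nH:6]1>>NC1=[C-:9][CH2:3][C+:1](O)[NH:6]1`. The hydrogen H9 moves from one ring carbon to its neighbour: C9-H9 breaks and C3-H9 forms. In the product `NC1=[C-:9][CH2:3][C+:1](O)[NH:6]1` C3 holds two hydrogens, C9 is drawn with a negative charge and C1 with a positive one. The three reacting atoms C9, H9 and C3 make a three-membered ring at the transition state.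

What would one expect from these structures alone? The forecaster reasoned that the product should lie very high above the reactant, since the delocalised ring would be given up and two opposite charges would be left in a small ring. It reasoned that the transition state should therefore look like the product, with the hydrogen already carried across. The forecaster held that a bridged arrangement of three centres would be costly in itself, so the barrier should stand somewhat above the energy of the product. The forecaster thought that H9 would have to lift off C9 before C3 could capture it. It expected no intermediate and no plateau, only a single continuous climb.

How is the path to be followed? For the energies, energies are given in electronic energy at B3LYP-D3(BJ)/def2-SVP in the gas phase, unless something else is named, and a barrier is counted from the minimum at the reactant end of the path. For the bonds, bond orders are Wiberg bond orders in the IAO basis.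

Where does H9 stand on the way up? The thing to look at is its distance to each of the two carbons: 22% into the stretch of the path in which the bonds change, the energy at B3LYP-D3(BJ)/def2-SVP stands at 66.6 kcal/mol; C3-H9 is 1.52 Å long (bond order 0.15), C9-H9 is 1.17 Å long (0.76).

Which of the two bonds moves when? On the sequence: the blind forecast that C9-H9 would change before C3-H9 along the path stays open: the calculation does not settle it.

Where is the top of the path? At this level the transition state comes at 56% of the stretch of the path in which the bonds change. On its position: the blind forecast that the transition state would be late holds: the transition state is late.

How high is it? The calculation gives a barrier of 80.5 kcal/mol in electronic energy above the minimum at the reactant end of the path at B3LYP-D3(BJ)/def2-SVP in the gas phase, and beside it a barrier of 78.9 kcal/mol in electronic energy above the minimum at the reactant end of the path at ωB97M-V/def2-TZVP//B3LYP-D3(BJ)/def2-SVP in the gas phase. On the height: the blind forecast of 72.0 kcal/mol for the barrier in electronic energy above the minimum at the reactant end of the path at B3LYP-D3(BJ)/def2-SVP in the gas phase came out 8.5 kcal/mol too low.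

Does anything interrupt the path? On its shape: the blind forecast that the path would run in one stage holds: the path runs in one stage.

What remains is the product end, where the same two distances are looked at again: 96% into the stretch of the path in which the bonds change, the energy at B3LYP-D3(BJ)/def2-SVP stands at 73.8 kcal/mol; C3-H9 is 1.12 Å long (bond order 0.84), C9-H9 is 1.89 Å long (0.04).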